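`C[N+:3]([B-:5](F)(F)[CH2:1][C:8](C1CC1)=[CH2:6])=[CH2:4]`

What happens to the barrier of this boron-to-carbon shift when the group on C8 is swapped from 3-cyanophenyl to cyclopropyl and every other atom stays put?

Take the cyclopropyl member as drawn: `C[N+:3]([B-:5](F)(F)[CH2:1][C:8](C1CC1)=[CH2:6])=[CH2:4]>>C[N:3]([B:5](F)F)[CH2:4][CH2:6][C:8](C1CC1)=[CH2:1]`. The 3-cyanophenyl partner is the same molecule with the other group on C8: `[CH2:6]=[C:8]([CH2:1][B-:5](F)(F)[N+:3](=[CH2:4])C)c1cccc(C#N)c1`. Walk along the reactant. B5 carries two fluorines and a formal negative charge, and it is bonded to N3 and to C1. N3 carries a formal positive charge and a double bond to C4. C1 is joined to C8, and C8 is double bonded to C6. In the product, C6-C4 is the new bond and C1-B5 is lost. C6-C8 drops to a single bond, C8-C1 rises to a double bond, and N3-C4 drops to a single bond.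

The swapped group sits on C8, an atom that keeps its three neighbours in the drawing. C8 stands next to both C6, where a bond forms, and C1, where a bond breaks. That leaves practical questions. How high is the barrier in each member? How far has each bond come at the saddle point? Where does the step end?

Start with the energies: energies are given in electronic energy at ωB97M-V/def2-TZVP//B3LYP-D3(BJ)/def2-SVP in the gas phase and a barrier is counted from the reactant at its lowest located minimum, unless something else is named. In the calculation, going from the 3-cyanophenyl member to the cyclopropyl member lowers the barrier in electronic energy above the reactant at its lowest located minimum at ωB97M-V/def2-TZVP//B3LYP-D3(BJ)/def2-SVP in the gas phase by 3.1 kcal/mol, from 8.9 kcal/mol to 5.8 kcal/mol.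

Now for the bonds, where bond orders are Wiberg bond orders in the IAO basis, at B3LYP-D3(BJ)/def2-SVP. The saddle point of each member has the reacting atoms in a ring of six atoms, a chair. Begin with the new bond at C6: C6-C4 has covered 42% of the way to its product bond order at the transition state of the 3-cyanophenyl member, and C6-C4 has covered 37% of the way to its product bond order at the transition state of the cyclopropyl member.

Then comes the breaking bond, C1-B5, along with the evenness of the whole change: the two members are about the same in the mean share of their change in bond order that the two forming and breaking bonds have made, the share of its change in bond order that C1-B5 has made and the synchronicity, all at the transition state. Taking the members one at a time, at the transition state of the 3-cyanophenyl member, C6-C4 is further along than C1-B5. The other member reads the same way: at the transition state of the cyclopropyl member, C6-C4 is further along than C1-B5. As for the place of the saddle point on the path, the transition state is early in both members.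

At the far end of the step, the reaction energy in electronic energy between the reactant and the product, each at its lowest located minimum at ωB97M-V/def2-TZVP//B3LYP-D3(BJ)/def2-SVP in the gas phase for the 3-cyanophenyl member, -23.8 kcal/mol, and that for the cyclopropyl member, -23.7 kcal/mol, are about the same.

One more look at the barriers comes from the method behind the geometries: the barrier in electronic energy above the reactant at its lowest located minimum at B3LYP-D3(BJ)/def2-SVP in the gas phase for the cyclopropyl member, 2.9 kcal/mol, is lower than that for the 3-cyanophenyl member, 4.7 kcal/mol.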